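I start with what is drawn. One partner is `C[Si](C)(C)[N:1]=[N+:9]=[N-:2]`. N1 carries the trimethylsilyl group, N9 sits in the middle of the azide, and N2 is the free end. The other partner is `C[C:3](C#N)=[CH2:6]`. C3 carries a methyl group and a cyano group, and C6 is a plain methylene end. The product is `C[Si](C)(C)[N:1]1[N:9]=[N:2][CH2:6][C@@:3]1(C)C#N`. Two bonds form, N1-C3 and N2-C6. The reacting atoms form a ring of five atoms at the transition state.

Now, what would I say with nothing but these drawings? The forecaster reasoned that a filled orbital of the azide should meet an empty orbital of the alkene. It reasoned, mistakenly, that the largest lobes should pair up in this orientation, which would keep the climb in check; those lobes in fact sit on N1 and C6, which do not bond to each other here. The forecaster thought the silyl group should push electrons toward nitrogen and help a little. It expected the silyl group to meet resistance at a carbon that is becoming quaternary, and it expected this to add to the climb. For the reaction energy, the forecaster reasoned that trading pi bonds for two sigma bonds should release energy. It expected the new ring and the quaternary carbon to take some of that back.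

I need a convention before any energy: energies are given in electronic energy at ωB97M-V/def2-TZVP//B3LYP-D3(BJ)/def2-SVP in the gas phase, unless something else is named, and a barrier is counted from the separated molecules. For this saddle point the calculation gives a barrier in electronic energy above the separated molecules at ωB97M-V/def2-TZVP//B3LYP-D3(BJ)/def2-SVP in the gas phase that comes to 20.8 kcal/mol. On the climb: the blind forecast of 22.0 kcal/mol for the barrier in electronic energy above the separated molecules at ωB97M-V/def2-TZVP//B3LYP-D3(BJ)/def2-SVP in the gas phase lies 1.2 kcal/mol over the calculated value and counts as a hit. Across the step I find a -21.0 kcal/mol reaction energy in electronic energy between the separate, relaxed molecules of the two sides at ωB97M-V/def2-TZVP//B3LYP-D3(BJ)/def2-SVP in the gas phase. The blind forecast of -27.0 kcal/mol for the reaction energy in electronic energy between the separate, relaxed molecules of the two sides at ωB97M-V/def2-TZVP//B3LYP-D3(BJ)/def2-SVP in the gas phase lies 6.0 kcal/mol under the calculated value.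

From where do I count? The two partners can form a complex, and from there I get a barrier in electronic energy above the complex of the two partners at ωB97M-V/def2-TZVP//B3LYP-D3(BJ)/def2-SVP in the gas phase that comes to 27.0 kcal/mol. At the geometry's own level, counted from the complex of the two partners the barrier in electronic energy at B3LYP-D3(BJ)/def2-SVP in the gas phase is 8.9 kcal/mol higher than counted from the separated molecules. Keep basis-set superposition in mind: with a double-zeta basis, partners that sit close use each other's basis functions, so the complex and the saddle point both come out a few kcal/mol too low relative to the separated molecules.

Next I keep the geometries and change the level. I note that on the geometries optimised at B3LYP-D3(BJ)/def2-SVP, the saddle point's and those of the minima on both sides, the barrier in electronic energy above the separated molecules in the gas phase comes to 14.4 kcal/mol at B3LYP-D3(BJ)/def2-SVP, 19.3 kcal/mol at B3LYP-D3(BJ)/def2-TZVP, 13.8 kcal/mol at PBE0-D3(BJ)/def2-SVP, 23.0 kcal/mol at ωB97X-D/def2-TZVP and 20.8 kcal/mol at ωB97M-V/def2-TZVP. One shift: set against B3LYP-D3(BJ)/def2-SVP, B3LYP-D3(BJ)/def2-TZVP//B3LYP-D3(BJ)/def2-SVP raises the barrier, counted from the separated molecules, by 4.9 kcal/mol, both in electronic energy in the gas phase. With another functional, set against B3LYP-D3(BJ)/def2-SVP, PBE0-D3(BJ)/def2-SVP//B3LYP-D3(BJ)/def2-SVP moves the barrier, counted from the separated molecules, by 0.5 kcal/mol, which counts as about the same, both in electronic energy in the gas phase. Then, set against B3LYP-D3(BJ)/def2-SVP, ωB97X-D/def2-TZVP//B3LYP-D3(BJ)/def2-SVP raises the barrier, counted from the separated molecules, by 8.7 kcal/mol, both in electronic energy in the gas phase.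

The media remain. For toluene, going from the gas phase to a conductor-like polarizable continuum model of toluene at B3LYP-D3(BJ)/def2-SVP, in electronic energy, raises the barrier, counted from the separated molecules, by 1.3 kcal/mol. For acetonitrile, going from the gas phase to a conductor-like polarizable continuum model of acetonitrile at B3LYP-D3(BJ)/def2-SVP, in electronic energy, raises the barrier, counted from the separated molecules, by 2.3 kcal/mol.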